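What could the forecaster see, and what could it not? It had the drawn structures, the bonds that change, the level and the medium, and it had no number from any calculation. The step as drawn is `[C@@H]12[C@@H](C=C[C@@](C[C@H]([C@@]([NH+:7]3CCCC3)(OCC(F)(F)F)[O-:10])O2)([N+]([O-])=O)C1)O.[nH:2]1[c:4](cccc1)=[O:1]>>C1=C[C@@]2(C[C@H]([C@@]([OH:10])([N:7]3CCCC3)OCC(F)(F)F)O[C@H]([C@@H]1O)C2)[N+](=O)[O-].c1[n:2][c:4]([OH:1])ccc1`. As drawn, the step is a proton relay through 2-pyridone which converts a zwitterionic tetrahedral adduct into the neutral form.

What do the structures themselves show? One carbon of the substrate bears the trifluoroethoxy group, O10 with a formal negative charge, and N7 of the pyrrolidine ring with a formal positive charge. H7 sits on N7. In the pyridone, H2 sits on the ring nitrogen N2, and O1 is doubly bonded to C4. In the products, the former H2 sits on O10 and the former H7 sits on O1. Two bonds form, O10-H2 and H7-O1, and two break, N7-H7 and N2-H2.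

Two things have to be known: how high the barrier is, and where H2 stands between N2 and O10 at the saddle point. The forecaster reasoned that separated charges on neighbouring atoms should be very unfavourable in the gas phase. It judged O10 to be a strong base and the ring proton H2 to be fairly acidic. The forecaster thought the barrier would come mainly from the adjustment of the heavy atoms needed to bring the donors and acceptors together. It reasoned that the alkoxide would be the strongest driving force, so H2 should move first. The O10-H2 distance at the saddle point should then exceed a normal hydroxyl bond by a modest amount, while the N2-H2 bond should be well stretched.

Now the energy, and what stands behind it. Behind structures and energies stands OrbMol v2 (a neural network potential). Barriers start from the path's first minimum, as gas-phase electronic energy; at the start of the path the molecules form a single complex. The computation yields a barrier that comes to 5.2 kcal/mol. The blind forecast of 3.0 kcal/mol for the barrier turned out 2.2 kcal/mol too low. The energy balance of the step stands at a reaction energy that comes to 0.1 kcal/mol between the two end minima, the products staying together as one complex. Just one starting arrangement and conformer of the partners was followed.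

What of the proton H7? The reactant has an N7-H7 length of 1.05 Å at the path's reactant end, and the saddle point has N7-H7 of length 1.10 Å in the transition structure. On O1, the product has H7-O1 at 1.01 Å at the product end, and the saddle point has H7-O1 of length 1.48 Å at the saddle. Lengths alone leave open how much of each bond is present. The bond orders are Wiberg's, from GFN2-xTB. The saddle point carries N7-H7 with a bond order of 0.67 in the transition structure and H7-O1 with a bond order of 0.21. For the carbon-oxygen bond of the pyridone, the optimised structure shows O1-C4 with a bond order of 1.34.

Where, then, does H2 stand? Its two bonds at the saddle point carry N2-H2 with a bond order of 0.34 and O10-H2 with a bond order of 0.52. The lengths come next, beginning on the nitrogen side. The reactant shows N2-H2 measuring 1.05 Å at the reactant end of the path, and the computed saddle point shows N2-H2 measuring 1.37 Å at the saddle. The guess of 1.40 Å for N2-H2 came out 0.03 Å too long. On the oxygen side, the product shows an O10-H2 separation of 1.00 Å at the product end, and the saddle point shows O10-H2 at 1.14 Å in the transition structure. The forecast of 1.12 Å for O10-H2 turned out 0.02 Å too short. The potential stands in for ωB97M-V in def2-TZVPD. The energy of the saddle point was lowered by three tenths of a kcal/mol, to match DFT on similar steps. Electronic energies include no zero-point energy, and a hydrogen moves in this step. The drawing leaves out a hydrogen bond from a hydroxyl hydrogen of the substrate to O1, present at the start and at the saddle point.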